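Take `COC(=O)[C:3](C)=[N+:1]=[N-:5].CC[C:8](C)=[S:9]>>CC[C@@:8]1(C)[N:5]=[N:1][C@@:3](C)(C(=O)OC)[S:9]1` and name the bonds you have to make: C3-S9 and N5-C8. The step drawn here, read from left to right, is a 1,3-dipolar cycloaddition of a diazo compound to a thiocarbonyl group. What does the left-hand molecule bring? It is the diazo compound: C3 carries a methyl group and a methyl ester group and is double-bonded to N1, which bears the formal positive charge, and N1 is double-bonded to the terminal N5, which bears the formal negative charge. And its partner? In the thiocarbonyl compound, C8 carries a methyl group and an ethyl group and is double-bonded to S9. You join C3 to the sulfur S9 and the terminal nitrogen N5 to the carbon C8. What has to give way? C3-N1 drops to a single bond, and S9-C8 drops to a single bond; compare the two sides and you find that no bond breaks outright. What is new in the product? You have a five-membered ring of C3, N1, N5, C8 and S9, and the formal charges are gone. C3 now bears its methyl group, its ester group, N1 and S9, while C8 bears its methyl group, its ethyl group, N5 and S9, and both are stereocentres as drawn. B3LYP-D3(BJ)/def2-SVP for energies, geometries and harmonic frequencies alike, ideal gases at 298.15 K and 1 atm each; in this class two molecules meet at the saddle point, and barriers count from the separated molecules. To the electronic barrier are added the changes in zero-point energy and thermal enthalpy and the entropy term, which is minus the temperature times the change in entropy. +16.0 kcal/mol: that is the correction of this step, whose barrier is 3.2 kcal/mol in electronic energy and 19.2 kcal/mol in free energy. Two molecules become one unit at the saddle point, so free motion turns into vibration: the entropy term alone comes to +15.2 kcal/mol. The median of the corrections over 47 counted steps of this class is +14.4 kcal/mol; between +13.3 kcal/mol and +15.0 kcal/mol lie four of five; the step told here lies over that range. Add 14.4 kcal/mol to a further step's electronic barrier to estimate its barrier in free energy; of the class's counted steps at least four in five lay within the margin, 1.1 kcal/mol. Checked on this step itself: 17.6 kcal/mol from the rule, 19.2 kcal/mol from the calculation, a distance of 1.6 kcal/mol, outside the margin.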